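In the reaction as drawn, `c1ccc(C/[CH:4]=[CH:5]/[O:9][CH2:8][C:1]#[CH:6])cc1>>c1ccc(C[C@H:4]([CH:6]=[C:1]=[CH2:8])[CH:5]=[O:9])cc1`, a benzyl group sits on C4, at one end of the double bond C4-C5, and C5 carries the ether oxygen O9. O9 is joined to the methylene carbon C8, and C8 to the alkyne carbon C1, whose triple-bond partner C6 bears a hydrogen and nothing else. As drawn, from left to right, this step is a propargyl Claisen-type [3,3]-sigmatropic rearrangement to an allene. Across the two sides, C4-C6 forms and O9-C8 breaks. C5-O9 rises to a double bond, the aldehyde of the product, and C4-C5 drops to a single bond. C8-C1 rises to a double bond and C1-C6 drops to a double bond, which leaves C1 at the centre of the allene. The reacting atoms form a ring of six atoms at the transition state.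

The forecaster reasoned that the linear alkyne must bend as C6 approaches C4, and that this bending would cost energy at the transition state. It reasoned that turning the triple bond into an allene would cost energy there as well. The forecaster thought that a new bond at the internal carbon C4 would add a little to the barrier. For the overall change, the forecaster expected a strong carbonyl pi bond to replace a weaker carbon-carbon pi bond. The forecaster thought the allene would be slightly less stable than the alkyne. It concluded that carbonyl formation should dominate and that the reaction should run downhill.

How high, then, is the barrier? Barriers are counted from the reactant at its lowest located minimum; unless something else is named they are given in electronic energy, in the gas phase, at ωB97M-V/def2-TZVP//B3LYP-D3(BJ)/def2-SVP. The calculation arrives at a barrier in electronic energy above the reactant at its lowest located minimum at ωB97M-V/def2-TZVP//B3LYP-D3(BJ)/def2-SVP in the gas phase that comes to 31.5 kcal/mol. The blind forecast of 31.0 kcal/mol for the barrier in electronic energy above the reactant at its lowest located minimum at ωB97M-V/def2-TZVP//B3LYP-D3(BJ)/def2-SVP in the gas phase came out 0.5 kcal/mol too low, which counts as a hit. The count can also begin elsewhere, and then the same saddle point carries a barrier in electronic energy above the minimum at the reactant end of the path at ωB97M-V/def2-TZVP//B3LYP-D3(BJ)/def2-SVP in the gas phase that comes to 30.6 kcal/mol.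

Now the level of theory, on unchanged geometries. With the saddle point and the minima on both sides kept as optimised at B3LYP-D3(BJ)/def2-SVP, the barrier in electronic energy above the reactant at its lowest located minimum in the gas phase comes to 26.6 kcal/mol at B3LYP-D3(BJ)/def2-SVP, 31.6 kcal/mol at M06-2X/6-31G(d), 32.9 kcal/mol at ωB97X-D/def2-SVP, 32.0 kcal/mol at ωB97X-D/def2-TZVP and 31.5 kcal/mol at ωB97M-V/def2-TZVP. Three of these levels can be set directly against the level of the geometry. Set against B3LYP-D3(BJ)/def2-SVP, M06-2X/6-31G(d)//B3LYP-D3(BJ)/def2-SVP raises the barrier, counted from the reactant at its lowest located minimum, by 5.0 kcal/mol, both in electronic energy in the gas phase. Next, set against B3LYP-D3(BJ)/def2-SVP, ωB97X-D/def2-SVP//B3LYP-D3(BJ)/def2-SVP raises the barrier, counted from the reactant at its lowest located minimum, by 6.3 kcal/mol, both in electronic energy in the gas phase. Last in this series, set against B3LYP-D3(BJ)/def2-SVP, ωB97X-D/def2-TZVP//B3LYP-D3(BJ)/def2-SVP raises the barrier, counted from the reactant at its lowest located minimum, by 5.4 kcal/mol, both in electronic energy in the gas phase.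

The medium comes at the end of this survey. Going from the gas phase to a conductor-like polarizable continuum model of acetonitrile at B3LYP-D3(BJ)/def2-SVP, in electronic energy, moves the barrier, counted from the reactant at its lowest located minimum, by 0.6 kcal/mol, which counts as about the same, and going from the gas phase to the SMD (solvation model based on density) continuum model of acetonitrile at B3LYP-D3(BJ)/def2-SVP, in electronic energy, moves the barrier, counted from the reactant at its lowest located minimum, by 0.8 kcal/mol, which counts as about the same. For the remaining two continuum treatments, going from the gas phase to a conductor-like polarizable continuum model of toluene at B3LYP-D3(BJ)/def2-SVP, in electronic energy, moves the barrier, counted from the reactant at its lowest located minimum, by 0.3 kcal/mol, which counts as about the same, and going from the gas phase to the SMD (solvation model based on density) continuum model of toluene at B3LYP-D3(BJ)/def2-SVP, in electronic energy, moves the barrier, counted from the reactant at its lowest located minimum, by 0.3 kcal/mol, which counts as about the same.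

It remains to see where the step leads. The path closes with a reaction energy in electronic energy between the minima at the two ends of the path at ωB97M-V/def2-TZVP//B3LYP-D3(BJ)/def2-SVP in the gas phase that comes to -22.8 kcal/mol. The calculation also has a reaction energy in electronic energy between the minima at the two ends of the path at B3LYP-D3(BJ)/def2-SVP in the gas phase that comes to -24.0 kcal/mol. The two sides show a reaction energy in electronic energy between the separate, relaxed molecules of the two sides at ωB97M-V/def2-TZVP//B3LYP-D3(BJ)/def2-SVP in the gas phase that comes to -22.6 kcal/mol. The blind forecast of -16.0 kcal/mol for the reaction energy in electronic energy between the separate, relaxed molecules of the two sides at ωB97M-V/def2-TZVP//B3LYP-D3(BJ)/def2-SVP in the gas phase came out 6.6 kcal/mol too high.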